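`c1ccc([C:2]#[N+:3][S-:1])cc1.C[C:5]#[C:6]c1cccnc1`

What does trading the ethyl group on C6 for a 3-pyridyl group do to the barrier of this ring closure?

I start from the drawn reaction of the 3-pyridyl member: `c1ccc([C:2]#[N+:3][S-:1])cc1.C[C:5]#[C:6]c1cccnc1>>C[c:5]1[c:2](-c2ccccc2)[n:3][s:1][c:6]1-c1cccnc1`. One partner is `[S-:1][N+:3]#[C:2]c1ccccc1`, with a phenyl group on C2, then N3 and S1 in a row. The other is `C[C:5]#[C:6]c1cccnc1`, with a triple bond between C5 and C6, a methyl group on C5 and the 3-pyridyl group on C6. In the ethyl member that second partner is `C[C:5]#[C:6]CC`, with the ethyl group on C6 and the same methyl group on C5. Two bonds form: C2-C5 and S1-C6. The product `Cc1c(-c2ccccc2)nsc1-c1cccnc1` has a five-membered ring.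

I fix the position of the change. The varied group sits directly on C6, an atom that gains a bond. C5 is its neighbour.

I have three questions. How high is each barrier? Which new bond has come further at each transition state? What charge sits on the reacting atoms?

Energies come next, and I fix the terms: energies are given in electronic energy at ωB97M-V/def2-TZVP//B3LYP-D3(BJ)/def2-SVP in the gas phase and a barrier is counted from the complex of the two partners, unless something else is named. The barrier is my opening question. From the ethyl member to the 3-pyridyl member the barrier in electronic energy above the complex of the two partners at ωB97M-V/def2-TZVP//B3LYP-D3(BJ)/def2-SVP in the gas phase goes up by 1.6 kcal/mol, from 20.9 kcal/mol to 22.5 kcal/mol.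

Now the transition states, one member at a time. For bonds and charges I fix the terms as well: by bond order is meant the Wiberg bond order in the IAO basis, by charge the IAO charge, at B3LYP-D3(BJ)/def2-SVP. I take S1-C6 now, the new bond on the carbon with the varied group, and hold it against C2-C5. At the transition state of the ethyl member, S1-C6 and C2-C5 are about equally far along. The other member next: at the transition state of the 3-pyridyl member, C2-C5 and S1-C6 are about equally far along. Where do these saddle points sit on the path? The transition state is early in both members.

I set the remaining features side by side. The two members are about the same in the mean share of their change in bond order that the two forming bonds have made, the charge on C2, the charge on C6 and the synchronicity, all at the transition state. C5 is the carbon that binds C2. The charge on C5 at the transition state of the 3-pyridyl member, -0.07 e, is more positive than that at the transition state of the ethyl member, -0.10 e. The sulfur end is next: the calculation has a charge of 0.02 e on S1 at the transition state of the ethyl member beside a charge of 0.04 e on S1 at the transition state of the 3-pyridyl member.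

Where does the step end? The reaction energy in electronic energy between the minima at the two ends of the path at ωB97M-V/def2-TZVP//B3LYP-D3(BJ)/def2-SVP in the gas phase for the ethyl member, -75.8 kcal/mol, is lower than that for the 3-pyridyl member, -73.7 kcal/mol.

One more look at the two barriers. The ethyl member has a barrier of 19.0 kcal/mol in electronic energy above the complex of the two partners at B3LYP-D3(BJ)/def2-SVP in the gas phase for the ethyl member. The 3-pyridyl member has a barrier of 20.4 kcal/mol in electronic energy above the complex of the two partners at B3LYP-D3(BJ)/def2-SVP in the gas phase for the 3-pyridyl member.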